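A: Start with the structures: `COC/[C:6]([CH3:3])=[CH:8]/[C:7](C)=[O:2]>>COC[C:6](=[CH2:3])/[CH:8]=[C:7](/C)[OH:2]`. C3 is a methyl carbon on C6, and H3 is one of its hydrogens. C6 also carries a methoxymethyl group and is double-bonded to C8.

B: And on the far side of C8?

A: C8 holds one hydrogen and is joined to C7, the carbonyl carbon. C7 carries a methyl group and the carbonyl oxygen, O2.

B: What does the drawing ask of these atoms?

A: As drawn, from left to right, this step is a [1,5] sigmatropic shift of hydrogen from a methyl group, cis to the carbonyl group, to the oxygen of an enone or enal, giving a dienol.

B: H3-C3 breaks and H3-O2 forms, with C6, C8 and C7 lying between the two ends. As drawn, C3-C6 rises to a double bond and C6-C8 drops to a single bond. C8-C7 rises to a double bond and C7-O2 drops to a single bond. Four questions are open. How high is the saddle point? From which starting point is that height counted? How does the number move with the level of theory? And where does the step end?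

A: We need the convention for the energies, then. For this text, unless the sentence names something else, read every energy as electronic energy at ωB97M-V/def2-TZVP on geometries from B3LYP-D3(BJ)/def2-SVP in the gas phase and every barrier as measured from the reactant at its lowest located minimum. On that footing, the calculation gives a 29.7 kcal/mol barrier at ωB97M-V/def2-TZVP//B3LYP-D3(BJ)/def2-SVP in the gas phase, in electronic energy, above the reactant at its lowest located minimum.

B: The reactant end of the path is a minimum too. What is the count from there?

A: That starting point yields a 30.0 kcal/mol barrier at ωB97M-V/def2-TZVP//B3LYP-D3(BJ)/def2-SVP in the gas phase, in electronic energy, above the minimum at the reactant end of the path.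

B: Now hold the geometries and change the method. What comes out?

A: Keeping the structures of the saddle point and of the minima on both sides as B3LYP-D3(BJ)/def2-SVP gave them, the barrier in electronic energy above the reactant at its lowest located minimum in the gas phase is 27.1 kcal/mol at B3LYP-D3(BJ)/def2-SVP, 25.9 kcal/mol at PBE0-D3(BJ)/def2-TZVP, 30.3 kcal/mol at ωB97X-D/6-311+G(d,p), 30.1 kcal/mol at ωB97X-D/def2-TZVP and 29.7 kcal/mol at ωB97M-V/def2-TZVP.

B: And each shift against the level that made the geometries?

A: Going from B3LYP-D3(BJ)/def2-SVP to PBE0-D3(BJ)/def2-TZVP//B3LYP-D3(BJ)/def2-SVP, in electronic energy in the gas phase, lowers the barrier, counted from the reactant at its lowest located minimum, by 1.2 kcal/mol. Going from B3LYP-D3(BJ)/def2-SVP to ωB97X-D/6-311+G(d,p)//B3LYP-D3(BJ)/def2-SVP, in electronic energy in the gas phase, raises the barrier, counted from the reactant at its lowest located minimum, by 3.2 kcal/mol. Going from B3LYP-D3(BJ)/def2-SVP to ωB97X-D/def2-TZVP//B3LYP-D3(BJ)/def2-SVP, in electronic energy in the gas phase, raises the barrier, counted from the reactant at its lowest located minimum, by 3.0 kcal/mol.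

B: What happens once a continuum surrounds the molecule?

A: Take the polar medium first. At B3LYP-D3(BJ)/def2-SVP, in electronic energy, a conductor-like polarizable continuum model of acetonitrile in place of the gas phase raises the barrier, counted from the reactant at its lowest located minimum, by 1.5 kcal/mol. With the second model, at B3LYP-D3(BJ)/def2-SVP, in electronic energy, the SMD (solvation model based on density) continuum model of acetonitrile in place of the gas phase raises the barrier, counted from the reactant at its lowest located minimum, by 1.4 kcal/mol.

B: And the other medium?

A: At B3LYP-D3(BJ)/def2-SVP, in electronic energy, a conductor-like polarizable continuum model of toluene in place of the gas phase moves the barrier, counted from the reactant at its lowest located minimum, by 0.8 kcal/mol: the two values count as about the same. With the second model, at B3LYP-D3(BJ)/def2-SVP, in electronic energy, the SMD (solvation model based on density) continuum model of toluene in place of the gas phase moves the barrier, counted from the reactant at its lowest located minimum, by 0.8 kcal/mol: the two values count as about the same.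

B: Where does the step lead?

A: The dienol comes with an 11.0 kcal/mol reaction energy at B3LYP-D3(BJ)/def2-SVP in the gas phase, in electronic energy, between the minima at the two ends of the path. It also carries a 10.2 kcal/mol reaction energy at ωB97M-V/def2-TZVP//B3LYP-D3(BJ)/def2-SVP in the gas phase, in electronic energy, between the minima at the two ends of the path.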